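What barrier does the step `[NH:4]=[CH2:1].N#C[C:9](=O)[OH:7]>>N#C[C:9](=O)[NH:4][CH2:1][OH:7]` have at each of three levels of theory, and by how much do those barriers differ?

The bonds change in a ring of four reacting atoms at the saddle point: C1, N4, C9 and O7. Reading around this ring from the drawn structures, N4-C9 forms, C1-O7 forms, C9-O7 breaks, and C1-N4 drops to a single bond. The hydroxyl group with O7 thus leaves the carbonyl carbon C9, which keeps its cyano group and its oxo oxygen, and it ends up on the methylene carbon C1. In the product, N4 stands between C9 and C1 and still carries its hydrogen.

The saddle point and the minima on both sides were optimised at B3LYP-D3(BJ)/def2-SVP, in gas phase; the other two levels are single points on those geometries. Three questions are open. How high is the saddle point at the geometries' own level? What do the two single-point levels give? By how much does each of them differ from the geometries' own level?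

For the energies, barriers are counted from the separated molecules; unless something else is named they are given in electronic energy, in the gas phase, at B3LYP-D3(BJ)/def2-SVP. At the geometries' own level, the calculation finds a barrier of 41.2 kcal/mol in electronic energy above the separated molecules at B3LYP-D3(BJ)/def2-SVP in the gas phase. A single point on those structures yields a barrier of 45.1 kcal/mol in electronic energy above the separated molecules at B3LYP/def2-SVP//B3LYP-D3(BJ)/def2-SVP in the gas phase. The remaining single point comes out as a barrier of 43.7 kcal/mol in electronic energy above the separated molecules at ωB97M-V/def2-TZVP//B3LYP-D3(BJ)/def2-SVP in the gas phase.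

Now the differences, in that order of levels. Set against B3LYP-D3(BJ)/def2-SVP, B3LYP/def2-SVP//B3LYP-D3(BJ)/def2-SVP raises the barrier, counted from the separated molecules, by 3.9 kcal/mol, both in electronic energy in the gas phase. For the remaining level, set against B3LYP-D3(BJ)/def2-SVP, ωB97M-V/def2-TZVP//B3LYP-D3(BJ)/def2-SVP raises the barrier, counted from the separated molecules, by 2.5 kcal/mol, both in electronic energy in the gas phase.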